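In `CO[CH:5]=[CH2:8].Fc1cc(F)cc([C:10](=[O:3])[O:7][OH:6])c1>>CO[C@H:5]1[CH2:8][O:6]1.Fc1cc(F)cc([C:10]([OH:3])=[O:7])c1`, a methoxy group sits on C5 of the alkene, while C8 is a methylene end. The step drawn here, read from left to right, is an epoxidation of an alkene by a peracid (the Prilezhaev reaction). The left side holds two molecules. One is methyl vinyl ether, in which the oxygen of the methoxy group is bonded directly to C5, and C5 carries a single hydrogen. The other is a difluoroperbenzoic acid: its carbonyl carbon C10 bears O3 through a double bond and O7 through a single bond, O7 is joined to O6, and O6 carries H6. C10 is attached to a benzene ring with two fluorine atoms, both meta to the ring carbon that bears the carbonyl group. The right side also holds two molecules. One is a methoxy-substituted epoxide, a three-membered ring of two carbons and one oxygen. The ring oxygen is O6, which passes from O7 to the two alkene carbons: O6-O7 breaks, while C8-O6 and C5-O6 are new bonds. C8-C5 drops to a single bond. C5 is a stereocentre in the epoxide, drawn as one configuration. The other product is a difluorobenzoic acid. H6 passes from O6 to O3: O6-H6 breaks and H6-O3 forms. C10-O3 drops to a single bond and O7-C10 rises to a double bond, so O7 is the carbonyl oxygen of the acid and O3 its hydroxyl oxygen. A reaction energy is the difference between the separate, relaxed molecules of the two sides; electronic energies in the gas phase are used throughout; one set of geometries, optimised at B3LYP-D3(BJ)/def2-SVP, serves both levels. This step's reaction energy reads -48.2 kcal/mol at B3LYP-D3(BJ)/def2-SVP and -50.4 kcal/mol at ωB97M-V/def2-TZVP: the reaction energy shifts by -2.2 kcal/mol. In this class, with 503 steps counted, the median shift is -2.0 kcal/mol, with eight of ten between -2.8 kcal/mol and -1.4 kcal/mol; this step is among those counted and lies inside that span. With a further step of this class in hand, its reaction energy at B3LYP-D3(BJ)/def2-SVP less 2.0 kcal/mol stands for the one at ωB97M-V/def2-TZVP; the margin is 0.8 kcal/mol (how far the span above reaches from its median); the margin tells how well the one level can stand in for the other in this class, not how accurate either is. This step by the rule: -48.2 kcal/mol less 2.0 kcal/mol comes to -50.2 kcal/mol, against -50.4 kcal/mol at ωB97M-V/def2-TZVP; 0.2 kcal/mol apart, inside the margin.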